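What sits on the ring of `CC(C)(C)OC1=C(Cl)CN=NC1`? A tert-butoxy group stands on one alkene carbon and a chlorine atom on the neighbouring alkene carbon. With labels the molecule is `CC(C)(C)O[C:6]1=[C:9](Cl)[CH2:7][N:3]=[N:2][CH2:1]1`: the oxygen of the tert-butoxy group is bonded to C6, and the chlorine atom to C9.

What is the step? It is `CC(C)(C)O[C:6]1=[C:9](Cl)[CH2:7][N:3]=[N:2][CH2:1]1>>CC(C)(C)O[C:6]([C:9](Cl)=[CH2:7])=[CH2:1].[N:3]#[N:2]`. As drawn, from left to right, this step is a retro-Diels-Alder loss of dinitrogen from a 3,6-dihydropyridazine to a diene.

Which atoms make up the ring? There are six, in the order C6, C9, C7, N3, N2, C1, and C1 is bonded back to C6. The ring holds two double bonds as drawn, C9-C6 and N2-N3. C7 and C1 are methylene carbons. C7 stands between the chlorine-bearing C9 and N3, and C1 stands between the oxygen-bearing C6 and N2. Neither nitrogen carries a substituent.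

Which bonds break? Two do, C7-N3 and C1-N2, and each joins a methylene carbon to a ring nitrogen. The drawn reaction marks no bond as forming between atoms that were unbonded in the ring.

What is new in the products? C7-C9 rises to a double bond, and C6-C1 rises to a double bond. C9-C6 drops to a single bond, and N2-N3 rises to a triple bond, which gives dinitrogen, `N#N`. The carbon fragment is now the open-chain diene `[CH2:7]=[C:9](Cl)[C:6](=[CH2:1])OC(C)(C)C`: C6 bears the tert-butoxy group and the methylene end C1, while C9 bears the chlorine atom and the methylene end C7.

Counted from the reactant at its lowest located minimum: electronic energies, gas phase, geometries from B3LYP-D3(BJ)/def2-SVP throughout. The barrier of this step: 10.7 kcal/mol at B3LYP/def2-SVP; 10.7 kcal/mol at B3LYP-D3(BJ)/def2-SVP; the move, 0.0 kcal/mol. For that change the class's median is -0.2 kcal/mol over 326 steps computed alike; eight of ten lie between -0.8 kcal/mol and +0.4 kcal/mol; this step lies inside that span. The class's median move, -0.2 kcal/mol, is small: what counts on a next step of this class computed alike is the allowance: the barrier at B3LYP/def2-SVP with the median added came within 0.6 kcal/mol of the barrier at B3LYP-D3(BJ)/def2-SVP in eight of ten or more of these steps. For this step the sum is 10.5 kcal/mol and the barrier at B3LYP-D3(BJ)/def2-SVP 10.7 kcal/mol: 0.2 kcal/mol apart, within the allowance.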